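On the reactant side of `COC(=O)[C:7]1=[C:9](C(F)F)[C@@H:3]2O[C@H:1]1[CH:2]=[CH:6]2>>COC(=O)[c:7]1[c:9](C(F)F)[cH:3]o[cH:1]1.[CH:6]#[CH:2]`, a methyl ester group sits on C7 and a difluoromethyl group on C9, with C7 bonded to C1 and C9 bonded to C3, while C1, C2, C3 and C6 each carry one hydrogen. The step drawn here, read from left to right, is a retro-Diels-Alder loss of an alkyne from a 7-oxanorbornadiene to a furan.

How is the reactant built? C1 and C3 are the two bridgehead carbons, and three bridges join them. One bridge is a single oxygen atom. The second is the pair C7 and C9, joined by the drawn double bond C9-C7 and bearing both substituents. The third is the pair C2 and C6, joined by the drawn double bond C2-C6 and bearing hydrogen alone. The drawn skeleton is a six-membered carbon ring spanned by the oxygen, which divides it into two five-membered rings, each containing that oxygen.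

Which bonds are lost? Two carbon-carbon single bonds break, C3-C6 and C1-C2, and these are the two links that tie the bridge of C2 and C6 to the bridgeheads. The oxygen stays bonded to C1 and to C3. No bond forms between atoms that were apart in the reactant, and every other change is a change of bond order between atoms already bonded.

What is new in the products? The pair C2 and C6 leaves as acetylene, `[CH:6]#[CH:2]`, with C2-C6 now a triple bond. The rest is the furan `COC(=O)[c:7]1[cH:1]o[cH:3][c:9]1C(F)F`: C3-C9 and C7-C1 rise to double bonds, C9-C7 drops to a single bond, and C1 and C3 each bear one hydrogen beside the ring oxygen.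

Barriers from the reactant at its lowest located minimum, in electronic energy, in the gas phase, on geometries optimised at B3LYP-D3(BJ)/def2-SVP. This step's barrier reads 37.4 kcal/mol at B3LYP/def2-SVP and 36.9 kcal/mol at B3LYP-D3(BJ)/def2-SVP, a move by -0.5 kcal/mol. Eight of ten of the 153 steps of its class computed alike show a move between -0.5 kcal/mol and +0.7 kcal/mol, with a median of -0.1 kcal/mol: this step lies at the lower edge of that span. Between B3LYP/def2-SVP and B3LYP-D3(BJ)/def2-SVP the class's median move is small, -0.1 kcal/mol: on a next step of this class computed alike it is the allowance that counts: 0.8 kcal/mol around the barrier at B3LYP/def2-SVP with the median added, as in eight of ten or more of these steps. On this step itself 37.4 kcal/mol with the median added gives 37.3 kcal/mol, 0.4 kcal/mol from the 36.9 kcal/mol at B3LYP-D3(BJ)/def2-SVP: within that allowance.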